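`C#[C:4][O:7]/[C:9](N)=[CH:3]\C`

Let us put the marker on C4-O7, the bond that breaks in the opening step. It ties the ether oxygen to the inner carbon of an ethynyl group. The molecule on the board is `C#CO/C(N)=C\C`, and with labels it reads `C/[CH:3]=[C:9](/N)[O:7][C:4]#[CH:1]`. What do we see around that oxygen? On one side of O7 is C4, triply bonded to the terminal carbon C1, which carries a hydrogen. On the other side of O7 is C9, which carries the amino group and is doubly bonded to C3. C3 in turn holds a methyl group and a hydrogen. If we count round from C4 to O7 to C9 to C3, we have four atoms in a row, and the two outer ones, C3 and C4, have no bond between them in the reactant. In step 1 C3-C4 forms and C4-O7 breaks. The reacting atoms form a ring of four at the saddle point.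

The product is `C#CC(C)C(N)=O`, with labels `C[CH:3]([C:4]#[CH:1])[C:9](N)=[O:7]`. We read it off atom by atom. The ethynyl group now hangs on C3, and C3 has four single bonds: to the methyl group, to a hydrogen, to C4 and to C9. C3-C9 drops to a single bond. C9-O7 rises to a double bond. The amino group now stands on a carbonyl carbon, and what we have drawn is a primary amide with an alkyne next door.

How high is the saddle point between these two pictures? A barrier counts from the molecule before its step, optimised on its own; all energies are electronic energies, without zero-point or thermal corrections, at B3LYP-D3/TZVP in the gas phase. Bond orders and charges are ours, at B3LYP-D3(BJ)/def2-SVP on the RGD1 data set's geometries; the energies, at B3LYP-D3/TZVP, are the set's own; it tied each saddle point to its reaction by a trained classifier and reports no path followed from any of them at a DFT level. The data set lists step 1 in the opposite direction: there the side told here as the reactant is listed as the product, and the barrier told here is counted from the data set's own energies of the saddle point and of that side. For the climb we find a barrier of 47.1 kcal/mol for step 1. Beside it stands a reaction energy of -45.6 kcal/mol for step 1. The way back has a reverse barrier of 92.7 kcal/mol for step 1.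

How far has each bond of the four-membered ring come at that saddle point? A word on the measures we use: charges are IAO charges and bond orders are Wiberg bond orders in the IAO basis, at B3LYP-D3(BJ)/def2-SVP on the data set's geometries. The geometry shows C4-O7 at 1.45 Å and C3-C4 at 1.93 Å at the saddle point of step 1. In bond orders we read a C4-O7 bond order of 0.85 and a C3-C4 bond order of 0.48. The other two sides of the ring carry a C3-C9 bond order of 1.21 and a C9-O7 bond order of 1.18.

Before we carry the labels over to the next board, a caution is due. Labels run through the whole chain; which of several like atoms carries a label into the next step is our convention and no finding.

Now the second step, with `[CH:1]#[C:4][CH:3](C)[C:9](N)=[O:7]` as its reactant. We look for what the amide carbon has around it. C9 is bonded to C3, C3 is bonded to C4, and C4 is triply bonded to the terminal carbon C1. Again we have four atoms in a row, C9, C3, C4 and C1, and again the two outer ones, C9 and C1, have no bond between them in the reactant. In step 2 C9-C1 forms and C3-C9 breaks. The reacting atoms form a ring of four at this saddle point too.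

The product is `CC=C=CC(N)=O`, with labels `C[CH:3]=[C:4]=[CH:1][C:9](N)=[O:7]`. Here the whole amide group stands on C1, the carbon that was the alkyne terminus in the reactant, and C1 keeps its hydrogen. C3-C4 rises to a double bond. C4-C1 is drawn triple in the reactant and double in the product. C4 holds two double bonds, one to each neighbour, and the three carbons C3, C4 and C1 make an allene, with the methyl group on one outer carbon and the amide group on the other.

Where does the amide carbon sit between its two partners in the middle picture? The saddle point shows C9-C1 at 2.11 Å and C3-C9 at 2.14 Å at the saddle point of step 2. For these two contacts we have a C9-C1 bond order of 0.29 and a C3-C9 bond order of 0.31. The three-carbon backbone carries a C3-C4 bond order of 1.28 and a C4-C1 bond order of 2.23. And how high is this one? The computed answer is a barrier of 76.3 kcal/mol for step 2. Next to it we write a reaction energy of -6.9 kcal/mol for step 2. The way back has a reverse barrier of 83.2 kcal/mol for step 2.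

Both steps are on the board, and we want them on one energy scale. The data set computed each step by itself, as a separate entry. Laying them end to end is our doing: one entry's product is the next entry's reactant, and its energies in the two entries agree within 0.05 kcal/mol. Nothing in the numbers says that a molecule would take this road. What stays open, then? Which other steps does the alkynyl amide have before it, and what barriers do they carry? We leave both as questions.

We take the two barriers as a pair to begin with. The largest barrier, 76.3 kcal/mol, is step 2's, and no rise to a later saddle point is larger: judged by electronic energy, step 2 is the slowest step of this chain. The slowest step of this chain is not its highest point: step 2 has the largest barrier, and the highest point is the saddle point of step 1.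

Then come the heights of the points on this road. This chain ends 52.5 kcal/mol below the starting molecule. The saddle point of step 1, 47.1 kcal/mol above the starting molecule, is the highest point of this chain. Step 2's barrier, 76.3 kcal/mol, is counted from the product of step 1, which lies 45.6 kcal/mol below the starting molecule: so the saddle point of step 2 lies 30.7 kcal/mol above the starting molecule.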